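`Clc1ccc([C:2]([CH:3]=[C:7]=[O:8])=[O:6])cc1.C1C[C:1](=[O:4])C1>>Clc1ccc([C:2]2=[CH:3][C:7](=[O:8])[O:4][C:1]3(CCC3)[O:6]2)cc1`

`COC(OC)[C:2](=[O:6])[CH:3]=[C:7]=[O:8].C1C[C:1](=[O:4])C1>>COC(OC)[C:2]1=[CH:3][C:7](=[O:8])[O:4][C:1]2(CCC2)[O:6]1`

Taken from left to right as drawn, the one reaction is a [4+2] cycloaddition of an alpha-oxoketene with a carbonyl compound to a 1,3-dioxin-4-one and so is the other.

One thing differs between the two drawings: the group on C2, a 4-chlorophenyl ring in the 4-chlorophenyl member and a carbon carrying two methoxy groups in the dimethoxymethyl member. Left-hand side, both members: two separate molecules. One is the alpha-oxoketene, where C2 is a ketone carbon double-bonded to O6 and singly bonded to C3, and C3 is double-bonded to C7, the ketene carbon that carries O8. The other is cyclobutanone, with its carbonyl carbon C1 double-bonded to O4.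

Right-hand side, both members: one molecule, with a six-membered ring and a four-membered ring sharing a single carbon. The shared carbon is C1, and the new ring runs O6, C2, C3, C7, O4, C1 and back to O6.

Two bonds are new on the right: O6-C1 forms, and C7-O4 forms. No bond breaks. C2-C3 rises to a double bond. O6-C2 drops to a single bond, C3-C7 drops to a single bond, and C1-O4 drops to a single bond.

The changed group stands on C2 on both sides, directly on an atom whose bonds change, and that atom is next to O6 and C3. In the 4-chlorophenyl member the chlorine sits on the ring position opposite the carbon attached to C2. In the dimethoxymethyl member the two methoxy oxygens sit on the carbon attached to C2.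

Lower means further towards the negative; at 1.0 kcal/mol or less apart, two reaction energies are too close to call; at neither level is a structure relaxed again: reactants and products stand as optimised at B3LYP-D3(BJ)/def2-SVP; neither the kind of energy nor the medium changes: each number is an electronic reaction energy in the gas phase; a reaction energy is, for both members, the difference between the separate, relaxed molecules of the two sides, left-hand side subtracted from right-hand side.

The 4-chlorophenyl member has a reaction energy of -30.7 kcal/mol at B3LYP-D3(BJ)/def2-SVP, the dimethoxymethyl member one of -27.2 kcal/mol; the difference comes to 3.5 kcal/mol, and the lower value belongs to the 4-chlorophenyl member.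

Taken at ωB97M-V/def2-TZVP, the reaction energy is -29.3 kcal/mol in the 4-chlorophenyl member's case and -28.1 kcal/mol in the dimethoxymethyl member's; the two differ by 1.2 kcal/mol, with the 4-chlorophenyl member the lower.

On paper, the dimethoxymethyl member's reaction forwards and the 4-chlorophenyl member's backwards add up to an exchange, whose energy is the dimethoxymethyl member's reaction energy less the 4-chlorophenyl member's.

The step from B3LYP-D3(BJ)/def2-SVP to ωB97M-V/def2-TZVP changes the reaction energy of the 4-chlorophenyl member by +1.4 kcal/mol and that of the dimethoxymethyl member by -0.9 kcal/mol; the difference was +3.5 kcal/mol and becomes +1.2 kcal/mol: a change of 2.3 kcal/mol.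

For this class the count runs over 824 pairs, which draw on 468 reactions: 0.6 kcal/mol is the median size of a difference's change, 1.3 kcal/mol that of a reaction energy's shift; in eight pairs out of ten the change is 1.4 kcal/mol or less; ranking is possible at B3LYP-D3(BJ)/def2-SVP for 551 pairs: at ωB97M-V/def2-TZVP the ranking comes out the same in 472, opposite in 1, too close to call in 78; that count includes this pair.

If the pair is a new one of this class, estimate the difference at ωB97M-V/def2-TZVP by the one at B3LYP-D3(BJ)/def2-SVP; eight times out of ten the two lie within 1.4 kcal/mol; in 472 of the 551 ranked pairs the lower member stays the same; single reaction energies are shifted at least twice as much, 1.3 kcal/mol against 0.6 kcal/mol in the median; agreement between the two settings is counted; the accuracy of either level is a separate matter.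

For this pair the rule is off by 2.3 kcal/mol, a miss outside the 1.4 kcal/mol that covers eight pairs in ten; and the 4-chlorophenyl member keeps the lower reaction energy from B3LYP-D3(BJ)/def2-SVP to ωB97M-V/def2-TZVP.

How often such an estimate holds was counted on some computed cases of the class; for further cases it may hold less often.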